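`CC[C:1]#[N+:4][N-:9]C.CC[C:3]#[CH:2]`

Two bonds have to be made, C1-C3 and N9-C2, and the reaction as drawn is `CC[C:1]#[N+:4][N-:9]C.CC[C:3]#[CH:2]>>CC[c:1]1[n:4][n:9](C)[cH:2][c:3]1CC`. As drawn, from left to right, this step is a 1,3-dipolar cycloaddition of a nitrile imine to an alkyne. C1 and C3 each carry an ethyl group, C2 carries a hydrogen, and N9 carries a methyl group. C1-N4 and C3-C2 are drawn as triple bonds in the reactants and as ring bonds in the product. As drawn, no bond breaks outright. The product has a five-membered ring with two neighbouring nitrogens.

Anyone planning this reaction asks the same thing: how high is the hill between the two starting molecules and that ring? The trouble is that one saddle point can be quoted as several numbers, all of them correct. So which number is being quoted, and how far does it move when the kind of energy changes?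

Begin with the plainest choice. For what comes next, energies are given in electronic energy at ωB97M-V/def2-TZVP//B3LYP-D3(BJ)/def2-SVP in the gas phase and a barrier is counted from the separated molecules, unless something else is named. On that footing the step has an 8.6 kcal/mol barrier at ωB97M-V/def2-TZVP//B3LYP-D3(BJ)/def2-SVP in the gas phase, in electronic energy, above the separated molecules.

Does zero-point energy move that figure? With it included, the step has a 9.5 kcal/mol barrier at ωB97M-V/def2-TZVP//B3LYP-D3(BJ)/def2-SVP in the gas phase, in electronic energy with zero-point energy, above the separated molecules. The barrier, counted from the separated molecules, moves by 0.9 kcal/mol when electronic energy with zero-point energy takes the place of electronic energy at B3LYP-D3(BJ)/def2-SVP in the gas phase: the two values count as about the same.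

What about enthalpy, the next kind of energy along the line? Here the calculation shows a 9.1 kcal/mol barrier at ωB97M-V/def2-TZVP//B3LYP-D3(BJ)/def2-SVP in the gas phase, in enthalpy, above the separated molecules. The barrier, counted from the separated molecules, moves by 0.5 kcal/mol when enthalpy takes the place of electronic energy at B3LYP-D3(BJ)/def2-SVP in the gas phase: the two values count as about the same.

Free energy is the number a bench chemist tends to ask for, so what does it look like? Taken with harmonic modes, the step has a 21.9 kcal/mol barrier at ωB97M-V/def2-TZVP//B3LYP-D3(BJ)/def2-SVP in the gas phase, in free energy (harmonic, 1 atm), above the separated molecules. The barrier, counted from the separated molecules, rises by 13.3 kcal/mol when free energy (harmonic, 1 atm) takes the place of electronic energy at B3LYP-D3(BJ)/def2-SVP in the gas phase.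

How much does the handling of the low modes count? Treated the Grimme way, the same saddle point carries a 22.3 kcal/mol barrier at ωB97M-V/def2-TZVP//B3LYP-D3(BJ)/def2-SVP in the gas phase, in free energy (low modes after Grimme, 1 atm), above the separated molecules. The barrier, counted from the separated molecules, rises by 13.7 kcal/mol when free energy (low modes after Grimme, 1 atm) takes the place of electronic energy at B3LYP-D3(BJ)/def2-SVP in the gas phase.

One choice remains, the standard state. The standard state of a free energy for dissolved molecules is the fixed concentration at which every species is counted. Switched to that footing, the step has a 20.0 kcal/mol barrier at ωB97M-V/def2-TZVP//B3LYP-D3(BJ)/def2-SVP in the gas phase, in free energy (harmonic, 1 M), above the separated molecules. The barrier, counted from the separated molecules, rises by 11.4 kcal/mol when free energy (harmonic, 1 M) takes the place of electronic energy at B3LYP-D3(BJ)/def2-SVP in the gas phase. With the Grimme handling of the low modes on the same footing, the figure is a 20.4 kcal/mol barrier at ωB97M-V/def2-TZVP//B3LYP-D3(BJ)/def2-SVP in the gas phase, in free energy (low modes after Grimme, 1 M), above the separated molecules. The barrier, counted from the separated molecules, rises by 11.8 kcal/mol when free energy (low modes after Grimme, 1 M) takes the place of electronic energy at B3LYP-D3(BJ)/def2-SVP in the gas phase.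

Where does the step lead once the two new bonds are in place and the ring is closed? The calculation reports a -106.5 kcal/mol reaction energy at ωB97M-V/def2-TZVP//B3LYP-D3(BJ)/def2-SVP in the gas phase, in electronic energy, between the minima at the two ends of the path. The path also shows a -103.3 kcal/mol reaction energy at B3LYP-D3(BJ)/def2-SVP in the gas phase, in electronic energy, between the minima at the two ends of the path.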